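`[H]/N=[CH:1]\[C:4](N)=N\[H].C[NH:9]C`

The ring in which the bonds change at the saddle point has four atoms, C1, C4, N9 and H9, and the reaction as drawn labels each of them except H9, the hydrogen that starts on N9: `[H]/N=[CH:1]\[C:4](N)=N\[H].C[NH:9]C>>[H]/N=[C:4](\N)[N:9](C)C.N=[CH2:1]`. A class here gathers steps in which the same bonds change; in this step a carbon-hydrogen bond forms, a carbon-nitrogen bond forms, a carbon-carbon bond breaks and a hydrogen-nitrogen bond breaks; its fellow members are steps that start from two molecules, from a public data set, recomputed here. Membership goes by the changing bonds and by which of them share an atom, not by what else the molecules bear; the largest member has 10 non-hydrogen atoms. The first reactant is a chain of two carbons, and each carbon carries nitrogen. C1 bears one hydrogen and a double bond to an imine nitrogen, which is capped by its own hydrogen. C4 bears an amino group and a double bond to a second imine nitrogen, also capped by hydrogen, and is the carbon of an amidine. The single bond C4-C1 is the one link between these two ends. The second reactant is dimethylamine: N9 bears two methyl groups and the hydrogen H9. Neither reactant carries a formal charge. In this step C4-C1 breaks and N9-H9 breaks, while N9-C4 forms and H9-C1 forms. N9 takes the place of C1 on C4, and H9 takes the place of C4 on C1. The new bond N9-C4 gives a guanidine: C4 now bears the dimethylamino group, the amino group and the imine nitrogen. The new bond H9-C1 gives methanimine: C1 now bears two hydrogens and its imine nitrogen. Measured from the separated molecules, the two barriers share one level, B3LYP-D3(BJ)/def2-SVP, which also gave geometries and harmonic frequencies; each gas counts as ideal, 1 atm, 298.15 K; in this class two molecules meet at the saddle point. Three terms lead from the electronic barrier to the free energy of activation: zero-point energy, thermal enthalpy, and minus the temperature times the entropy, each as a change. In free energy the barrier of this step reads 77.4 kcal/mol, in electronic energy 65.9 kcal/mol: they differ by the correction, +11.5 kcal/mol. At the saddle point the two partners travel and tumble as one body; the free motion that is lost shows in the entropy term, +12.5 kcal/mol by itself. +9.7 kcal/mol is the median correction over 88 of the class's steps, and +8.3 kcal/mol to +11.2 kcal/mol holds four in five of them; the step told here lies over that range. To estimate a further step of this class, add 9.7 kcal/mol to its electronic barrier and expect to be within 1.5 kcal/mol, as for at least four in five counted steps. Applied here the rule yields 75.6 kcal/mol, the calculation 77.4 kcal/mol; that leaves 1.8 kcal/mol, which is outside the margin.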